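`CCOC(=O)N1C[C:6](=[O+:7][O-:9])C1.C[SH:1]`

Structures first. C6 carries O7 by a double bond, and O7 carries O9. O7 has a formal plus charge and O9 a formal minus charge. Two methylene groups flank C6 and tie it to a ring nitrogen. That nitrogen bears an ethoxycarbonyl group. The ring has four atoms, three carbons and one nitrogen. On the other molecule, S1 holds a methyl group and H1.

I write the step out: `CCOC(=O)N1C[C:6](=[O+:7][O-:9])C1.C[SH:1]>>CCOC(=O)N1C[C:6]([O:7][OH:9])([S:1]C)C1`. The step drawn here, read from left to right, is an addition of the S-H bond of a single thiol molecule across a carbonyl oxide, computed in the gas phase.

Now I read off the changes. C6-S1 forms. O9-H1 forms. S1-H1 breaks. C6-O7 drops to a single bond. So H1 passes from S1 to O9, and S1 stays on C6. C6 ends with four single bonds, to the two methylene carbons, O7 and S1. O7 and O9 stay joined, and O9 now carries the former H1. No bond of the ring, the ethoxycarbonyl group or the methyl group changes as drawn. H1 is the atom I watch. It has to leave S1 and land on O9.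

That is all the drawing gives me. For the rest I turn to the calculation, and I need my terms straight. Unless the sentence names something else, read every energy as electronic energy at B3LYP-D3(BJ)/def2-SVP in the gas phase and every barrier as measured from the complex of the two partners. By bond order is meant the Wiberg bond order in the IAO basis.

Now the path itself, from the reactant end. The path runs in two stages through a single transition state, with no minimum between them.

Where does the transition state lie? The transition state is reached at 25% of the stretch of the path in which the bonds change.

How high is that point? The climb comes out as a barrier of 1.0 kcal/mol at B3LYP-D3(BJ)/def2-SVP in the gas phase, in electronic energy, above the complex of the two partners. Beside it stands a barrier of 3.4 kcal/mol at ωB97M-V/def2-TZVP//B3LYP-D3(BJ)/def2-SVP in the gas phase, in electronic energy, above the complex of the two partners.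

How far have the forming and breaking bonds come there? The three forming and breaking bonds have made 17% of their change in bond order at the transition state, on average: by that measure (under 40% early, over 60% late) it is early; where it lies on the way, in per cent of the stretch, is another measure.

Do O9-H1 and S1-H1 change together or one after the other? Along the path O9-H1 and S1-H1 change together.

And what about C6-S1? C6-S1 is half changed at 40% of the stretch of the path in which the bonds change.

I go on along the path and look at H1, between S1 and O9. At 51% of the stretch of the path in which the bonds change, the electronic energy at B3LYP-D3(BJ)/def2-SVP in the gas phase is 13.0 kcal/mol below the complex of the two partners, with C6-S1 at 2.44 Å (bond order 0.65), O9-H1 at 1.02 Å (0.69), S1-H1 at 1.98 Å (0.20).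

I keep my eye on C6-S1 and on O9-H1. At 96% of that stretch the energy is -34.0 kcal/mol, with C6-S1 at 1.93 Å (bond order 0.92), O9-H1 at 0.99 Å (0.80), S1-H1 at 2.31 Å (0.08).

At 96% of that stretch the path is not yet at its end: the energy there lies 5.5 kcal/mol above the minimum at the product end of the path. The step as drawn has a reaction energy of -39.5 kcal/mol at B3LYP-D3(BJ)/def2-SVP in the gas phase, in electronic energy, between the minima at the two ends of the path.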